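Look at what sits where on the two partners in `Cl/[CH:3]=[CH:5]/[CH:4]=[O:2].CO/[CH:1]=[CH:7]\C>>CO[C@@H:1]1[O:2][CH:4]=[CH:5][C@H:3](Cl)[C@@H:7]1C`. C3 carries the chlorine and is joined to C5, C5 is joined to C4, and C4 is the aldehyde carbon with O2 on it. On the other partner, C1 carries the methoxy group, C7 carries the methyl group, and the two are joined by a double bond.

The step drawn here, read from left to right, is a hetero-Diels-Alder reaction of a heterodiene with an alkene.

Two bonds form, C3-C7 and O2-C1. The drawn product has a six-membered ring made of O2, C4, C5, C3, C7 and C1. C3-C5, C4-O2 and C7-C1 each drop to a single bond, and C5-C4 rises to a double bond.

The forecaster reasoned that the chlorine and the carbonyl would make C3 the electrophilic end of its partner. It reasoned, mistakenly, that the methoxy group would make C1 the nucleophilic end of the alkene; in this enol ether that end is the far carbon, C7. It thought the two partners would still match head to tail, with C1 paired to oxygen and C7 to C3. The forecaster judged the two to be a good pair, and it expected the barrier to reflect that. The forecaster expected C3-C7 to be the more developed bond at the transition state, since that bond should carry most of the covalent interaction. O2-C1 would lag and form further along the path. The transition state should be central, with both bonds partly formed. The path should run in a single stage, and no intermediate should appear.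

Now for the calculation. What follows is electronic energy at B3LYP-D3(BJ)/def2-SVP in the gas phase, with each barrier counted from the complex of the two partners, wherever nothing else is named. The bond orders are of Wiberg's kind, in the IAO basis. Two atom pairs carry the story, C3 with C7 and O2 with C1. Once 25% of the stretch of the path in which the bonds change lies behind, the electronic energy at B3LYP-D3(BJ)/def2-SVP in the gas phase has come to 14.1 kcal/mol above the complex of the two partners; C3-C7 measures 2.23 Å (bond order 0.26), O2-C1 measures 2.47 Å (0.09).

Where does the transition state lie? The transition state is reached at 40% of the stretch of the path in which the bonds change. The blind forecast that the transition state would be central does not hold: judged by how far the bond changes have come at the transition state, 36% on average (under 40% early, over 60% late), the transition state is early; the per cent of the stretch says where it lies on the way, which is another measure.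

How high is the climb? One answer from the calculation is a barrier that comes to 21.7 kcal/mol in electronic energy above the complex of the two partners at ωB97M-V/def2-TZVP//B3LYP-D3(BJ)/def2-SVP in the gas phase. The path itself has a barrier that comes to 17.2 kcal/mol in electronic energy above the complex of the two partners at B3LYP-D3(BJ)/def2-SVP in the gas phase. The blind forecast of 21.0 kcal/mol for the barrier in electronic energy above the complex of the two partners at B3LYP-D3(BJ)/def2-SVP in the gas phase was 3.8 kcal/mol too high.

Do C3-C7 and O2-C1 change together, or one after the other? The blind forecast that C3-C7 would change before O2-C1 along the path holds: along the path O2-C1 lags behind C3-C7. In numbers, C3-C7 has made half of its change by 39% of the stretch of the path in which the bonds change, and O2-C1 has made half of its change by 67% of that stretch. The blind forecast that the path would run in one stage holds: the path has a single stage.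

Back to C3-C7 and O2-C1 once more. Once 98% of the stretch of the path in which the bonds change lies behind, the electronic energy at B3LYP-D3(BJ)/def2-SVP in the gas phase has come to 12.1 kcal/mol below the complex of the two partners; C3-C7 measures 1.55 Å (bond order 0.97), O2-C1 measures 1.61 Å (0.79). At 98% of that stretch the path is not yet at its end: the energy there lies 14.5 kcal/mol above the minimum at the product end of the path. The step carries a -26.6 kcal/mol reaction energy in electronic energy between the minima at the two ends of the path at B3LYP-D3(BJ)/def2-SVP in the gas phase.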